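`FC(F)[C:8]#[N+:6][S-:3].O=C/[CH:2]=[CH:1]/c1ccco1`

Two bonds have to be made, C8-C2 and S3-C1, and none has to be broken outright, in the reaction `FC(F)[C:8]#[N+:6][S-:3].O=C/[CH:2]=[CH:1]/c1ccco1>>O=C[C@@H:2]1[C:8](C(F)F)=[N:6][S:3][C@H:1]1c1ccco1`. As drawn, from left to right, this step is a 1,3-dipolar cycloaddition of a nitrile sulfide to an alkene. In the nitrile sulfide `FC(F)[C:8]#[N+:6][S-:3]`, the reacting atoms form a chain: C8 is triply bonded to N6, and N6 is singly bonded to S3. N6 carries a formal positive charge and S3 a formal negative charge. Outside this chain, C8 bears a difluoromethyl group, a carbon with two fluorines and one hydrogen. The aldehyde `O=C/[CH:2]=[CH:1]/c1ccco1` brings the other two reacting atoms. Its carbon-carbon double bond joins C2 and C1, and each of these atoms carries one hydrogen. C2 also bears the formyl group, while C1 bears a furan ring, attached through the ring carbon next to the ring oxygen. The formyl group and the furan ring are drawn trans across the double bond. The two ends of the chain bond to the two ends of the alkene: C8 to C2 and S3 to C1. In the same step, C8-N6 drops to a double bond and C2-C1 drops to a single bond. The product `O=C[C@@H:2]1[C:8](C(F)F)=[N:6][S:3][C@H:1]1c1ccco1` has a new five-membered ring made of C2, C8, N6, S3 and C1, and it carries no formal charges. C8 now bears the difluoromethyl group and a double bond to N6, and C2 and C1 are drawn as two stereocentres, with the formyl group on C2 and the furan ring on C1. On geometries from B3LYP-D3(BJ)/def2-SVP throughout: electronic energies in the gas phase, with barriers from the complex of the two partners. From the separated molecules this step's barrier at B3LYP-D3(BJ)/def2-SVP reads -1.9 kcal/mol: the minus sign means that the saddle point lies below them; they first bind to a complex 11.8 kcal/mol below them, and from that complex the barriers here are counted. The depth of the complex is no sharp number here: in a double-zeta basis close partners borrow each other's basis functions, and that lowers both the complex and the transition state by a few kcal/mol against the separated molecules. At B3LYP-D3(BJ)/def2-SVP this step's barrier is 9.9 kcal/mol, at B3LYP-D3(BJ)/def2-TZVP 10.5 kcal/mol: a move by +0.6 kcal/mol. Among the 667 steps of its class computed alike the median move is +0.7 kcal/mol; between +0.1 kcal/mol and +1.1 kcal/mol lie eight of ten: this step lies inside that span. Add the class's median to a barrier at B3LYP-D3(BJ)/def2-SVP: in eight of ten or more of these steps the sum lay within 0.6 kcal/mol of the barrier at B3LYP-D3(BJ)/def2-TZVP; on a next step of the class allow for as much. This step's own sum, 10.6 kcal/mol, misses its barrier at B3LYP-D3(BJ)/def2-TZVP by 0.1 kcal/mol: within the allowance; with nothing added the two barriers lie 0.6 kcal/mol apart; this step is one of the 667 steps counted.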